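`COC(=O)[N-:3][N+:7](C)=[CH2:9].C[CH:2]=[CH2:8]>>COC(=O)[N:3]1[N:7](C)[CH2:9][CH2:8][C@H:2]1C`

`COC(=O)[N-:3][N+:7](C)=[CH2:9].CO[CH:2]=[CH2:8]>>COC(=O)[N:3]1[N:7](C)[CH2:9][CH2:8][C@@H:2]1OC`

One class holds both reactions shown: taken from left to right as drawn, either one is a 1,3-dipolar cycloaddition of an azomethine imine to an alkene.

The same azomethine imine stands on the left-hand side of both the methyl member and the methoxy member: C9 is double-bonded to N7, which bears a formal positive charge, and N7 is bonded to N3, which bears a formal negative charge and the ester group. Beside it stands an alkene, with its terminal carbon C8 double-bonded to C2. The right-hand side of each reaction is one neutral molecule, a five-membered ring with two nitrogens next to each other. The right-hand side has two bonds that the left-hand side lacks: C9-C8 forms, and N3-C2 forms. C9-N7 drops to a single bond, C8-C2 drops to a single bond, and the two formal charges are gone. The one group that is changed sits on C2: a methyl group in the methyl member, and a methoxy group, attached through its oxygen, in the methoxy member. C2 is an atom whose bonds change. The group stands on that atom on both sides: on the left on an alkene carbon, on the right on the ring carbon bonded to N3.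

What is compared throughout is the electronic reaction energy in the gas phase; lower means more negative or less positive, and a lower member is named only where the two differ by more than 1.0 kcal/mol; reactants and products keep the structures optimised at B3LYP-D3(BJ)/def2-SVP, at whichever level their energy is computed; right-hand side less left-hand side, taken between the separate, relaxed molecules of the two sides: that is either member's reaction energy.

The methyl member's reaction energy at B3LYP-D3(BJ)/def2-SVP amounts to -50.9 kcal/mol, the methoxy member's to -51.8 kcal/mol: too close to call, the difference being 0.9 kcal/mol.

At ωB97M-V/def2-TZVP, -52.6 kcal/mol is computed as the reaction energy of the methyl member, -54.4 kcal/mol as that of the methoxy member; the two differ by 1.8 kcal/mol, with the methoxy member the lower.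

The methoxy member's reaction energy less the methyl member's equals the energy of an exchange on paper, in which the methoxy member's reaction runs forwards and the methyl member's backwards.

The step from B3LYP-D3(BJ)/def2-SVP to ωB97M-V/def2-TZVP changes the reaction energy of the methyl member by -1.7 kcal/mol and that of the methoxy member by -2.6 kcal/mol; that takes the difference from -0.9 kcal/mol to -1.8 kcal/mol: a change of 0.9 kcal/mol.

The count for this class covers 113 pairs built from 146 reactions: signs aside, the median is 1.9 kcal/mol for a reaction energy's shift and 0.5 kcal/mol for a difference's change, and 1.0 kcal/mol bounds the change in eight pairs out of ten; ranking is possible at B3LYP-D3(BJ)/def2-SVP for 82 pairs: at ωB97M-V/def2-TZVP the ranking comes out the same in 72, opposite in none, too close to call in 10; this pair was itself counted.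

On a further pair from this class, the difference at ωB97M-V/def2-TZVP can be put equal to the one at B3LYP-D3(BJ)/def2-SVP, a rule that is off by 1.0 kcal/mol or less eight times out of ten; the lower member stays the lower in 72 of 82 pairs that can be ranked; single reaction energies are shifted at least twice as much, 1.9 kcal/mol against 0.5 kcal/mol in the median; the accuracy of either level is not what these counts test.

This pair's own difference changes by 0.9 kcal/mol between the two settings, within the rule's 1.0 kcal/mol; and a ranking is possible at ωB97M-V/def2-TZVP (the methoxy member lower) but not at B3LYP-D3(BJ)/def2-SVP.

How often such an estimate holds was counted on some computed cases of the class; for further cases it may hold less often.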